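A: How high is the barrier for this step?

B: Take the drawing first. `[Pd:2]<-1([c:5]2c(C(=O)NCc3ccc(cc3)C(C)C)n(nc2CC)C)([Br:6])(<-[CH:3](C(OC)=O)=[CH2:4]1)<-[P:1](C(C)(C)C)(c1c(cccc1)-c1ccccc1)C(C)(C)C>>[Pd:2]1([Br:6])(<-[c:5]2(c(C(=O)NCc3ccc(cc3)C(C)C)n(nc2CC)C)[CH2:4][C@H:3]1C(=O)OC)<-[P:1](C(C)(C)C)(C(C)(C)C)c1ccccc1-c1ccccc1`. Both geometries and energies were produced by a neural network potential, OrbMol v2.

A: What sits on Pd2?

B: The ligands on Pd2 at the start include a biphenylyl di-tert-butylphosphine and bromide. A pyrazole ring is bonded to Pd2 through C5. Its neighbouring ring carbons carry an ethyl group and an amide, a ring nitrogen carries a methyl group, and the amide nitrogen holds a benzyl group with an isopropyl group at the para position. The alkene C3-C4 is held side-on by Pd2. C3 carries a methyl ester, and C4 carries only hydrogens.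

A: What kind of step is this, and which atoms move?

B: The step is the shift of an aryl carbon from palladium to a bound alkene. In the end drawing, a ring runs through Pd2, C3, C4 and C5, and C3 is a stereocentre bonded to Pd2. As drawn, C5-C4 forms, Pd2-C4 breaks, C3-C4 drops from a double to a single bond and Pd2-C5 loosens.

A: The drawing leaves the arrangement at the metal open. Which ligand stands across from which?

B: At the start C5 stands across Pd2 from Br6, at the end C3 from P1; rearranged forms were left out.

A: Does the alkene have to turn before the new bond can form?

B: The alkene starts in the plane of the other ligands, so no turn from an upright form is in the barrier.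

A: What becomes of the contact between Pd2 and C5?

B: C5 stays on Pd2 at the end in a looser hold, drawn as an arrow.

A: How far along is the new bond at the top?

B: C5-C4 is 2.08 Å at the top of the barrier, against 2.68 Å in the starting form and 1.53 Å in the final form. C3-C4 goes from 1.35 Å in the starting form to 1.40 Å at the top of the barrier and to 1.51 Å in the final form.

A: And the atoms around the metal?

B: Pd2-C5 is 2.02 Å in the starting form and 2.10 Å at the top of the barrier. In the starting form Pd2-C4 is 2.48 Å, at the top of the barrier 2.44 Å, in the final form 2.69 Å. At the top of the barrier Pd2-C3 is 2.16 Å, in the final form 2.05 Å. The angle C5-Pd2-C3 is 104° in the starting form and 88° at the top of the barrier.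

A: What do the phosphine and the bromide do along the way?

B: Pd2-P1 goes from 2.35 Å through 2.40 Å at the top of the barrier to 2.46 Å. At the top of the barrier Pd2-Br6 stands at 2.51 Å; it is 2.55 Å in the starting form and 2.47 Å in the final form.

A: Back to my first question. What level stands behind the energies?

B: OrbMol v2 approximates ωB97M-V/def2-TZVPD; a small network taught at that level on similar steps corrected the electronic energies.

A: And how do we read them?

B: Gas-phase electronic energy is meant, measured from the first minimum. The step has a 5.4 kcal/mol barrier. A single starting conformer underlies the barrier.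

A: Where does the step end up?

B: Counted from the start, the final form is 16.9 kcal/mol lower, which leaves 22.3 kcal/mol for the reverse step.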